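What happens, bond by bond, in the step `Cl[C:5]#[N+:8][N-:9]c1ccccc1.C[C:6](c1ncco1)=[O:4]>>C[C@@:6]1(c2ncco2)[N:9](c2ccccc2)[N:8]=[C:5](Cl)[O:4]1`, and how high is its barrier?

Two bonds have to form, C5-O4 and N9-C6, and no bond is drawn as breaking. O4-C6 drops to a single bond, and C5-N8, drawn triple on the left, is drawn double on the right. As drawn, from left to right, this step is a 1,3-dipolar cycloaddition of a nitrile imine to a carbonyl group. Partner A is `Cl[C:5]#[N+:8][N-:9]c1ccccc1`, which bears C5, N8 and N9, and partner B is `C[C:6](=[O:4])c1ncco1`, which bears O4 and C6.

C5, N8 and N9 make up a chain of three atoms, with the formal positive charge on N8 and the formal negative charge on N9. C5 carries the chlorine atom and N9 the phenyl ring. O4 and C6 are the two atoms of the carbonyl group, and C6 carries the methyl group and the oxazole ring. Each end of the chain has to reach one atom of that group: C5 goes to O4, and N9 goes to C6. The new ring of the product has five atoms: C6, N9, N8, C5 and O4.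

The charges are IAO charges and the bond orders are of Wiberg's kind, in the IAO basis, at B3LYP-D3(BJ)/def2-SVP. How long are the two forming bonds at the saddle point, and how far has each come? The optimised structure has 2.01 Å for C5-O4 and 2.38 Å for N9-C6 at the transition state. For comparison, the calculation has a C5-O4 distance of 1.35 Å at the product end of the path and an N9-C6 distance of 1.48 Å. The saddle point carries C5-O4 with a bond order of 0.27 at the transition state and N9-C6 with a bond order of 0.20. On average the two forming bonds stand at 23% of their change in bond order. Where between reactant and product does this structure lie? The transition state is early. What has happened by then to the bonds within each partner? The same structure has C5-N8 with a bond order of 2.05 at the transition state, O4-C6 with a bond order of 1.55 and N8-N9 with a bond order of 1.32. In how many stages do the bonds change? Along the path the bonds change in one stage.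

Energies come next, and for these, what follows is electronic energy at ωB97M-V/def2-TZVP on geometries from B3LYP-D3(BJ)/def2-SVP in the gas phase, with each barrier counted from the separated molecules, wherever nothing else is named. Which partner gives electrons? Partner A has given up 0.11 e of charge at the transition state, and partner B has taken up 0.11 e of charge at the transition state. What about the two orbital gaps between the partners? The gap from the HOMO of partner B to the LUMO of partner A at B3LYP-D3(BJ)/def2-SVP, 4.8 eV, is larger than the gap from the HOMO of partner A to the LUMO of partner B at B3LYP-D3(BJ)/def2-SVP, 4.1 eV.

What does it cost to bend each partner into shape? The electronic distortion energy of partner A at B3LYP-D3(BJ)/def2-SVP in the gas phase, 12.7 kcal/mol, is larger than that of partner B, 3.6 kcal/mol. Against this cost stands an electronic interaction energy of -17.3 kcal/mol between the two distorted partners at the transition state at B3LYP-D3(BJ)/def2-SVP in the gas phase.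

How high is the barrier? The calculation arrives at a barrier that comes to 3.0 kcal/mol above the separated molecules, in electronic energy at ωB97M-V/def2-TZVP//B3LYP-D3(BJ)/def2-SVP in the gas phase. Where does the step end? It ends with a reaction energy of -57.9 kcal/mol between the separate, relaxed molecules of the two sides, in electronic energy at ωB97M-V/def2-TZVP//B3LYP-D3(BJ)/def2-SVP in the gas phase.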